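`[CH2:5]=[O+:8][O-:7].C1CC1[CH:6]=[CH2:2]>>C1CC1[C@H:6]1[O:7][O:8][CH2:5][CH2:2]1`

`[CH2:5]=[O+:8][O-:7].Fc1cccc([CH:6]=[CH2:2])c1>>Fc1cccc([C@H:6]2[O:7][O:8][CH2:5][CH2:2]2)c1`

One class holds both reactions shown: taken from left to right as drawn, either one is a 1,3-dipolar cycloaddition of a carbonyl oxide to an alkene.

One group separates the cyclopropyl member, drawn first, from the 3-fluorophenyl member, drawn second: the group on C6. The left-hand side of each reaction holds two molecules. One is the same three-atom partner in both, with C5 double-bonded to O8, a positive charge on O8 and a negative charge on the end atom O7. The other is a terminal alkene whose double bond joins C6 to C2, with C2 as the bare methylene end. The right-hand side holds one molecule, a five-membered ring running C6, O7, O8, C5, C2 and back to C6, with both formal charges gone. Two bonds form: C5-C2 and O7-C6. No bond breaks outright: C5-O8 drops to a single bond, and C2-C6 drops to a single bond. In the cyclopropyl member the group is a three-membered carbon ring, tied to C6 through one of its carbons. In the 3-fluorophenyl member it is a benzene ring, also tied to C6 through one carbon, with the fluorine two ring carbons along from that one. On the left the group sits directly on the alkene carbon C6, and on the right on the ring carbon C6, which now carries O7. C6 is an atom whose bonds change; the fluorine stands further off.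

The structures of reactants and products were optimised once, in the gas phase, and both media use them; only the medium changes; the reaction energies stay electronic and at B3LYP-D3(BJ)/def2-SVP; a reaction energy is, for both members, the difference between the separate, relaxed molecules of the two sides, left-hand side subtracted from right-hand side; two reaction energies within 1.0 kcal/mol of each other are too close to call; otherwise the more negative one is named as the lower.

Taken in the gas phase, the reaction energy is -68.2 kcal/mol in the cyclopropyl member's case and -65.9 kcal/mol in the 3-fluorophenyl member's; the cyclopropyl member's reaction energy is the lower of the two, by 2.3 kcal/mol.

The cyclopropyl member's reaction energy in a conductor-like polarizable continuum model of toluene amounts to -66.0 kcal/mol, the 3-fluorophenyl member's to -63.5 kcal/mol: the cyclopropyl member is lower in reaction energy by 2.5 kcal/mol.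

Subtracting the cyclopropyl member's reaction energy from the 3-fluorophenyl member's gives the energy of a formal exchange: the 3-fluorophenyl member's reaction forwards, the cyclopropyl member's backwards.

On going from the gas phase to the conductor-like model of toluene the reaction energy of the cyclopropyl member shifts by +2.2 kcal/mol, the one of the 3-fluorophenyl member by +2.4 kcal/mol; with its sign, the difference is +2.3 kcal/mol before and +2.5 kcal/mol after the change, 0.2 kcal/mol apart.

In this class, where 196 pairs of 175 reactions are counted, a pair's difference changes by a median of 0.3 kcal/mol, against 2.3 kcal/mol for a reaction energy alone, both as sizes; in eight pairs out of ten the change is 0.6 kcal/mol or less; 136 pairs can be ranked in the gas phase, and in the conductor-like model of toluene the ranking is unchanged in 130, reversed in none and lost, as too close, in 6; this pair is part of that count.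

Given a further pair from this class, carry the difference in the gas phase over unchanged; eight times out of ten the difference in the conductor-like model of toluene lies within 0.6 kcal/mol of that; the lower member stays the lower in 130 of 136 pairs that can be ranked; for a single reaction energy the median shift is 2.3 kcal/mol, two times the difference's 0.3 kcal/mol or more; the 0.6 kcal/mol reflects how the differences scatter, not how accurate the continuum model is.

In this pair the difference changes by 0.2 kcal/mol, within the rule's 0.6 kcal/mol; in the gas phase as in the conductor-like model of toluene, the lower reaction energy belongs to the cyclopropyl member.

How often such an estimate holds was counted on some computed cases of the class; for further cases it may hold less often.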